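Student: In `C[C@H:1]1[CH2:3][CH2:8][O:9]1`, which ring bonds give way when it falls apart into `CC=O` and `C=C`, and how high is the climb?

Tutor: Let us begin with what the drawing shows. The reactant is a ring of four atoms: C1, C3, C8 and O9. C1 carries the methyl group and is bonded to the ring oxygen O9 on one side and to the methylene carbon C3 on the other. C8 is the second methylene carbon, sitting between C3 and O9. With labels the reaction is `C[C@@H:1]1[O:9][CH2:8][CH2:3]1>>C[CH:1]=[O:9].[CH2:8]=[CH2:3]`. To get an aldehyde and an alkene out of this ring, C1-C3 breaks and C8-O9 breaks. The other pair of ring bonds stays: C1-O9 rises to a double bond and C3-C8 rises to a double bond. The reacting atoms form a ring of four atoms at the transition state as well.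

Before any number, here is how a forecaster who saw only the structures argued. The forecaster reasoned that a perfectly even opening of so small a ring would be awkward. It therefore expected one transition state with the two cleavages staggered. The forecaster thought that the methyl group on C1 would steady whatever open-shell or cationic character develops there when C1-C3 stretches. It reasoned that stretching C8-O9 at the outset would get no such help from substituents. The forecaster judged the carbon-carbon bond to be the weaker of the two. So it expected C1-C3 to change before C8-O9, giving a path in two stages. For the height, the forecaster argued that the cost would be mainly that of cleaving a carbon-carbon single bond, and that the return from new pi bonding would be limited. The forecaster assumed a nearly thermoneutral step, and it expected a central transition state.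

Now we walk along the path. Two conventions come beforehand: unless something else is named, an energy here is an electronic energy at B3LYP-D3(BJ)/def2-SVP in the gas phase, and a barrier is counted from the minimum at the reactant end of the path. Also, bond orders are Wiberg bond orders in the IAO basis and charges are IAO charges.

Look at the two breaking bonds side by side near the top of the climb: at 51% of the stretch of the path in which the bonds change the electronic energy at B3LYP-D3(BJ)/def2-SVP in the gas phase is 63.2 kcal/mol above the minimum at the reactant end of the path, with C1-C3 at 1.98 Å (bond order 0.57), C8-O9 at 1.96 Å (0.51). The top itself comes shortly afterwards, where the calculation finds a barrier of 64.6 kcal/mol in electronic energy above the minimum at the reactant end of the path at B3LYP-D3(BJ)/def2-SVP in the gas phase. A single-point energy on the same geometry yields a barrier of 66.2 kcal/mol in electronic energy above the minimum at the reactant end of the path at ωB97M-V/def2-TZVP//B3LYP-D3(BJ)/def2-SVP in the gas phase. As for the height, the blind forecast of 62.0 kcal/mol for the barrier in electronic energy above the minimum at the reactant end of the path at B3LYP-D3(BJ)/def2-SVP in the gas phase was 2.6 kcal/mol too low.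

Where on the path is that summit? The transition state lies at 57% of the stretch of the path in which the bonds change. The blind forecast that the transition state would be central holds: judged by how far the bond changes have come, the transition state is central.

Next, watch the same two distances on the product side of the summit, where aldehyde and alkene are taking shape: at 74% of the stretch of the path in which the bonds change the electronic energy at B3LYP-D3(BJ)/def2-SVP in the gas phase is 56.2 kcal/mol above the minimum at the reactant end of the path, with C1-C3 at 2.13 Å (bond order 0.15), C8-O9 at 2.09 Å (0.14).

What about the sequence of the two cleavages? C1-C3 reaches half of its change at 54% of the stretch of the path in which the bonds change, and C8-O9 reaches half of its change at 53% of that stretch. Regarding the sequence itself, the blind forecast that C1-C3 would change before C8-O9 along the path stays open: the calculation does not settle it. On the outline of the whole path: the forecast that the path would run in two stages does not hold: the path has a single stage.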